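Two bonds to silicon are at stake in `Clc1cccc([C:1]2=[CH:7][CH:9]=[CH:4][C@H:6]2[SiH3:3])c1>>Clc1cccc([C@@:1]2([SiH3:3])[CH:6]=[CH:4][CH:9]=[CH:7]2)c1`: Si3-C1 has to form and Si3-C6 has to break.

On the left, the ring has five carbon atoms, C1, C7, C9, C4 and C6 in that order around it. C6 carries the silyl group and one hydrogen. C1, its neighbour in the ring, carries the chlorophenyl group and has a double bond to C7. The other double bond of the ring is C9-C4. On the right, C1 carries both the chlorophenyl group and the silyl group, and C6 has a hydrogen as its one substituent. C7, C9 and C4 each carry one hydrogen on both sides of the arrow, and none of the bonds of the chlorophenyl group changes.

The ring's double bonds change places as well: C6-C4 rises to a double bond, C7-C9 rises to a double bond, C1-C7 drops to a single bond and C9-C4 drops to a single bond. Around the ring, each double bond of the left structure sits one position along in the right structure, so both sides of the arrow hold a cyclopentadiene ring. C1 and C6 are neighbours, so the silyl group travels across one ring bond.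

The step drawn here, read from left to right, is a [1,5]-sigmatropic shift of a silyl group around a cyclopentadiene ring.

Several things are open. Where along the path does the transition state lie? How high is it? Do Si3-C1 and Si3-C6 change together or one after the other? In how many stages do the bonds change?

Two conventions hold for everything below. Energies are given in electronic energy at B3LYP-D3(BJ)/def2-SVP in the gas phase, unless something else is named, and a barrier is counted from the minimum at the reactant end of the path. Likewise, bond orders are Wiberg bond orders in the IAO basis and charges are IAO charges.

Follow the path from the reactant end, watching the distances from Si3 to C1 and to C6.

At 27% of the stretch of the path in which the bonds change the electronic energy at B3LYP-D3(BJ)/def2-SVP in the gas phase is 9.7 kcal/mol above the minimum at the reactant end of the path, with Si3-C1 at 2.42 Å (bond order 0.13), Si3-C6 at 1.99 Å (0.71).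

The next thing to look for is the saddle point, the top of the pass between the two ring structures. Where does it stand? In the calculation, the transition state comes at 56% of the stretch of the path in which the bonds change, and judged by how far the bond changes have come, the transition state is central.

How high is that pass? The climb to this saddle point comes out as a 17.2 kcal/mol barrier in electronic energy above the minimum at the reactant end of the path at B3LYP-D3(BJ)/def2-SVP in the gas phase. The calculation sets beside it a 14.6 kcal/mol barrier in electronic energy above the minimum at the reactant end of the path at ωB97M-V/def2-TZVP//B3LYP-D3(BJ)/def2-SVP in the gas phase.

Now the two bonds at silicon, taken one by one. How far along the path does each of them reach its midpoint? Si3-C1 is half changed at 54% of the stretch of the path in which the bonds change, and Si3-C6 is half changed at 54% of that stretch. As for the shape of the whole change, along the path the bonds change in one stage.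

One more look at the same two distances remains, on the far side of the saddle point.

At 100% of the stretch of the path in which the bonds change the electronic energy at B3LYP-D3(BJ)/def2-SVP in the gas phase is 8.8 kcal/mol above the minimum at the reactant end of the path, with Si3-C1 at 1.97 Å (bond order 0.71), Si3-C6 at 2.57 Å (0.08). For the step as drawn, the calculation arrives at a reaction energy in electronic energy between the minima at the two ends of the path at B3LYP-D3(BJ)/def2-SVP in the gas phase that comes to 7.6 kcal/mol.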